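`CCC(=O)[C:3]1=[CH:9][CH:5]=[CH:6][CH2:1][S:8]1`

An acyl group sits on C3, the ring carbon that also carries S8 and the double bond to C9. The other neighbour of S8 is C1, a methylene carbon and the one saturated ring atom. C9 stands between C3 and C5, and C6 stands between C5 and C1, so the ring runs S8, C3, C9, C5, C6, C1. The ring as drawn has six atoms.

The step as drawn is `CCC(=O)[C:3]1=[CH:9][CH:5]=[CH:6][CH2:1][S:8]1>>CCC(=O)[C:3](/[CH:9]=[CH:5]\[CH:6]=[CH2:1])=[S:8]`. As drawn, from left to right, this step is a six-electron ring opening of a 2H-thiopyran, in which the bond from sulfur to the saturated ring carbon breaks, to an open-chain thiocarbonyl compound with a cis middle double bond.

Which bonds must change? S8-C1 breaks. S8-C3 rises to a double bond, and so do C1-C6 and C5-C9. C6-C5 drops to a single bond, and so does C9-C3. On the right-hand side the acyl group still stands on C3, next to the new thiocarbonyl sulfur, and C1 is a methylene end.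

What would one expect from these structures alone? The forecaster pictured S8 and C1 pulling apart through one transition state in a single stage. The forecaster reasoned that the open form should sit well above the closed form because the new carbon-sulfur double bond should be weak. A transition state for such a step would resemble the product, and so it would lie late. The forecaster also argued that putting sulfur in place of oxygen should raise the barrier because the thiocarbonyl should be less stable and the overlap at the breaking terminus should be poorer.

The bond to watch along the path is S8-C1, the bond that breaks. Here the level is B3LYP-D3(BJ)/def2-SVP in the gas phase, energies are told in electronic energy and a barrier is measured from the minimum at the reactant end of the path, save where something else is named. The bond orders are of Wiberg's kind, in the IAO basis. Take S8-C1 on the climb: the point at 3% of the stretch of the path in which the bonds change has an electronic energy at B3LYP-D3(BJ)/def2-SVP in the gas phase of 7.3 kcal/mol above the minimum at the reactant end of the path, with 1.94 Å for S8-C1 (bond order 0.94).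

Where does the transition state lie? The transition state comes at 70% of the stretch of the path in which the bonds change. As for its position, the blind forecast that the transition state would be late holds: judged by how far the bond change has come at the transition state, 76% (under 40% early, over 60% late), the transition state is late; the per cent of the stretch says where it lies on the way, which is another measure.

At what point along the stretch has S8-C1 gone half of its way? S8-C1 is half changed at 50% of the stretch of the path in which the bonds change.

Now S8-C1 once more, beyond the saddle point: the point at 99% of the stretch of the path in which the bonds change has an electronic energy at B3LYP-D3(BJ)/def2-SVP in the gas phase of 23.7 kcal/mol above the minimum at the reactant end of the path, with 2.88 Å for S8-C1 (bond order 0.14). The computed step carries a 21.8 kcal/mol reaction energy in electronic energy between the minima at the two ends of the path at B3LYP-D3(BJ)/def2-SVP in the gas phase.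

How high is the barrier? The calculation gives a barrier that comes to 31.9 kcal/mol in electronic energy above the minimum at the reactant end of the path at ωB97M-V/def2-TZVP//B3LYP-D3(BJ)/def2-SVP in the gas phase. Beside it stands a barrier that comes to 24.9 kcal/mol in electronic energy above the minimum at the reactant end of the path at B3LYP-D3(BJ)/def2-SVP in the gas phase. The blind forecast of 30.0 kcal/mol for the barrier in electronic energy above the minimum at the reactant end of the path at B3LYP-D3(BJ)/def2-SVP in the gas phase was 5.1 kcal/mol too high.

And the course of the bonds along the path? The blind forecast that the path would run in one stage holds: along the path the bonds change in one stage.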